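What has to be made and broken, atom by atom, in `C1CC1[C:4]#[N+:3][O-:6].N#C/[CH:5]=[CH:2]/Cl>>N#C[C@H:5]1[C:4](C2CC2)=[N:3][O:6][C@@H:2]1Cl`?

The step drawn here, read from left to right, is a 1,3-dipolar cycloaddition of a nitrile oxide to an alkene.

Two bonds have to be made, C4-C5 and O6-C2, and no bond is broken outright. C4-N3 is drawn as a triple bond on the left and as a double bond on the right, and C5-C2 drops to a single bond.

The left side holds two molecules. The nitrile oxide `C1CC1[C:4]#[N+:3][O-:6]` carries a cyclopropyl group on C4; N3 bears a formal positive charge, and O6, bonded to N3, bears a formal negative charge. The alkene `N#C/[CH:5]=[CH:2]/Cl` has one hydrogen on each of its two carbons, a cyano group on C5 and a chlorine on C2, and the cyano group and the chlorine are drawn trans across the double bond.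

The right side holds one molecule, `N#C[C@H:5]1[C:4](C2CC2)=[N:3][O:6][C@@H:2]1Cl`, with no formal charges. Its new ring has five atoms: C4, N3, O6, C2 and C5. C5 is bonded to C4, C2, the cyano group and a hydrogen, and C2 to C5, O6, the chlorine and a hydrogen. Both are drawn as stereocentres, each with a defined configuration.

The energies are electronic, in the gas phase; each reaction energy is taken between the separate, relaxed molecules of the two sides; both levels are run on one set of geometries, from B3LYP-D3(BJ)/def2-SVP. From B3LYP-D3(BJ)/def2-SVP to B3LYP-D3(BJ)/def2-TZVP this step's reaction energy goes from -40.4 kcal/mol to -36.5 kcal/mol: the reaction energy shifts by +3.9 kcal/mol. Within the class, over 1,539 counted steps, the shift has a median of +4.4 kcal/mol, eight of ten from +3.3 kcal/mol to +5.6 kcal/mol; among those counted, this step lies inside that span. For a further step of this class, the reaction energy at B3LYP-D3(BJ)/def2-TZVP is estimated as the one at B3LYP-D3(BJ)/def2-SVP plus 4.4 kcal/mol, with a margin of 1.2 kcal/mol (how far the span above reaches from its median); the margin tells how well the one level can stand in for the other in this class, not how accurate either is. Worked on this step, -40.4 kcal/mol plus 4.4 kcal/mol makes -36.0 kcal/mol; the value computed at B3LYP-D3(BJ)/def2-TZVP is -36.5 kcal/mol; the difference, 0.5 kcal/mol, is inside the margin. B3LYP-D3(BJ)/def2-TZVP puts this step's reaction energy too high: on the same geometries ωB97M-V/def2-TZVP gives -48.3 kcal/mol.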